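The bonds to deal with in `c1c(cccc1)C1CC[N:7](C[C@H]2OC(=O)C(CC)(C2)CC)CC1.[CH3:8][Br:4]>>CCC1(CC)C[C@@H](C[N@+:7]2([CH3:8])CC[C@H](c3ccccc3)CC2)OC1=O.[Br-:4]`: N7-C8 forms and C8-Br4 breaks. The change drawn is a substitution of halide by a tertiary amine. I read the left side. N7 is a ring nitrogen with three bonds to carbon, in a six-membered ring that carries a phenyl group. C8 is the methyl carbon, bonded to Br4. I read the right side. N7 has four bonds to carbon and a positive formal charge, and Br4 stands alone as bromide with a negative charge. Two neutral molecules on the left, two ions on the right.

Now the open questions. How high is the barrier? In which kind of energy do I quote it? From which zero do I count it? I take them in turn, and I fix the convention now: numbers mean gas-phase electronic energy, counted from the separated molecules, if nothing else is said. The coordinates and energies were produced by OrbMol v2, which is a neural network potential. I commit to this as my base: the computation yields a 23.9 kcal/mol barrier, in electronic energy, above the isolated molecules. The path started from one starting conformer.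

Next, the kind of energy. I go from the bare electronic energy straight to free energy with low modes after Grimme. That treatment counts each vibration as lying between a plain oscillator and a free rotor, and the softer the vibration, the nearer the rotor. The barrier measured from the isolated molecules grows by 13.2 kcal/mol once free energy (Grimme's treatment of low modes, 298 K, 1 atm) takes the place of electronic energy. I write down a 37.1 kcal/mol barrier, in free energy, above the separated molecules.

Now the zero. Two partners offer a second one on the reactant side. The electronic barrier is 2.8 kcal/mol higher from the partners' complex than from the separated molecules. The electronic figure here is a 26.7 kcal/mol barrier, in electronic energy, above the complex of the two partners. The free-energy figure beside it is a 29.4 kcal/mol barrier, in free energy, above the complex of the two partners. The potential stands in for ωB97M-V/def2-TZVPD.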